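Which nitrogen of the azide `Clc1cccc([N:4]=[N+:9]=[N-:5])c1` bonds to which carbon of the alkene `C[C:2]([N+](=O)[O-])=[CH2:8]`, and what barrier does each orientation have?

Start with the groups on the reacting atoms. In the azide, N4 carries a benzene ring with a chlorine meta to it, N9 is the central nitrogen and carries no substituent, and N5 is the unsubstituted terminal nitrogen. As drawn, N9 has the formal positive charge and N5 the formal negative one. In the alkene, C2 carries a methyl group and a nitro group, and C8 is a methylene end. The two ends of the azide can meet the two ends of the double bond in two ways.

The path called substituted carbon at substituted nitrogen is `Clc1cccc([N:4]=[N+:9]=[N-:5])c1.C[C:2]([N+](=O)[O-])=[CH2:8]>>C[C@:2]1([N+](=O)[O-])[N:4](c2cccc(Cl)c2)[N:9]=[N:5][CH2:8]1`: N4-C2 forms and N5-C8 forms. The path called substituted carbon at terminal nitrogen is `Clc1cccc([N:4]=[N+:9]=[N-:5])c1.C[C:2]([N+](=O)[O-])=[CH2:8]>>C[C@@:2]1([N+](=O)[O-])[N:5]=[N:9][N:4](c2cccc(Cl)c2)[CH2:8]1`: N4-C8 forms and N5-C2 forms. In each case two bonds form, C2-C8 and N4-N9 each drop to a single bond, and the product holds a five-membered ring of three nitrogens and two carbons. The two products differ in the neighbour of C2, which is the aryl-bearing N4 in one and the unsubstituted N5 in the other.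

From the structures alone, the forecaster reasoned that the filled orbital of the azide would meet the empty orbital of the alkene. The forecaster thought that the filled orbital would be concentrated on N4. The forecaster judged that the empty orbital would be polarized toward C8 and away from the nitro group on C2. The best orbital match should then put N4 onto C8 and N5 onto C2. The forecaster argued that bonding C2 to N4 would also press the aryl ring against the methyl and nitro groups. The forecaster expected that the substituted carbon at terminal nitrogen path would have the lower barrier.

The level is ωB97M-V/def2-TZVP//B3LYP-D3(BJ)/def2-SVP in the gas phase and the energies are given in electronic energy, unless something else is named; a barrier is counted from the separated molecules. The blind forecast that the substituted carbon at terminal nitrogen path would have the lower barrier does not hold: the barrier in electronic energy above the separated molecules at ωB97M-V/def2-TZVP//B3LYP-D3(BJ)/def2-SVP in the gas phase on the substituted carbon at substituted nitrogen path, 17.7 kcal/mol, and that on the substituted carbon at terminal nitrogen path, 17.4 kcal/mol, are about the same.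

Set side by side, the barrier in electronic energy above the separated molecules at ωB97M-V/def2-TZVP//B3LYP-D3(BJ)/def2-SVP in the gas phase of the substituted carbon at terminal nitrogen path and that of the substituted carbon at substituted nitrogen path lie 0.3 kcal/mol apart, which counts as about the same. The substituted carbon at terminal nitrogen path and the substituted carbon at substituted nitrogen path lie too close to name a winner.

What do the two transition states look like? In each, the reacting atoms form a ring of five atoms, made up of N4, N9, N5 and the two alkene carbons. By bond order is meant the Wiberg bond order in the IAO basis, by charge the IAO charge, at B3LYP-D3(BJ)/def2-SVP. Bond by bond, N4-C2 stands at 29% of its change in bond order at the transition state of the substituted carbon at substituted nitrogen path, and N5-C8 stands at 45% of its change in bond order. The rival path has its own pair: N4-C8 stands at 40% of its change in bond order at the transition state of the substituted carbon at terminal nitrogen path, and N5-C2 stands at 32% of its change in bond order. The transition state is early in both paths.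

Charges at the azide ends come next. The charge on N4 at the transition state of the substituted carbon at terminal nitrogen path, -0.15 e, is more positive than that at the transition state of the substituted carbon at substituted nitrogen path, -0.18 e, and the charge on N5 at the transition state of the substituted carbon at substituted nitrogen path, -0.13 e, and that at the transition state of the substituted carbon at terminal nitrogen path, -0.13 e, are about the same. The alkene carbons carry their own values. For C2 the calculation has a charge of 0.08 e on C2 at the transition state of the substituted carbon at substituted nitrogen path and a charge of 0.03 e on C2 at the transition state of the substituted carbon at terminal nitrogen path. For C8 it has a charge of -0.27 e on C8 at the transition state of the substituted carbon at substituted nitrogen path and a charge of -0.23 e on C8 at the transition state of the substituted carbon at terminal nitrogen path.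

The two products remain to compare. The reaction energy in electronic energy between the separate, relaxed molecules of the two sides at ωB97M-V/def2-TZVP//B3LYP-D3(BJ)/def2-SVP in the gas phase on the substituted carbon at substituted nitrogen path, -29.7 kcal/mol, and that on the substituted carbon at terminal nitrogen path, -29.7 kcal/mol, are about the same.

The two transition states also have a second pair of barriers: the barrier in electronic energy above the separated molecules at B3LYP-D3(BJ)/def2-SVP in the gas phase on the substituted carbon at terminal nitrogen path, 12.1 kcal/mol, is higher than that on the substituted carbon at substituted nitrogen path, 10.9 kcal/mol.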